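How high is the barrier of this one step?

`[cH:3]1[c:5]([cH:8]c(OC)c([c:6]1[O:9][CH2:2][CH:7]=[CH2:10])OC)[C@H](O)c1c([nH]c2c1cc(cc2)OC)C(OCC)=O>>[C@H:3]1([CH2:10][CH:7]=[CH2:2])[C:6](=[O:9])C(OC)=C([CH:8]=[C:5]1[C@@H](c1c([nH]c2c1cc(OC)cc2)C(=O)OCC)O)OC`

The change drawn is a Claisen shift of an allyl aryl ether.

Take the left side of the drawing. O9 sits on the ring carbon C6 and carries the allyl chain: C2 is bonded to O9, C7 comes next, and C10 is the methylene end of the double bond. C6 has two ring neighbours. One bears a methoxy group; the other is C3, which bears a hydrogen. C5 stands next to C3 and carries the carbon with the hydroxyl group and the indole ring. C8, the other ring carbon with a hydrogen, is bonded to C5.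

Now the right side. C10 is bonded to C3, and O9 has lost C2. One bond forms and one breaks as drawn: C10-C3 forms and C2-O9 breaks. The drawn product also shows O9-C6 as a double bond, a ketone on the ring, and C7-C2 as the new double bond of the allyl group, with C10-C7 now a single bond. In the ring, C6-C3 and C3-C5 are single bonds and C5-C8 is double. C3 holds its hydrogen and the allyl group.

That leaves open questions. How close are C10 and C3 in the transition state, and how long has C2-O9 become? How much bonding does each carry there? What do the chain and the ring bonds around C3 look like?

The optimised structure shows C10-C3 of length 2.14 Å and C2-O9 at 2.04 Å in the transition state. The reference values are a C2-O9 distance of 1.44 Å at the reactant end of the path and a C10-C3 distance of 1.56 Å at the end of the path.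

Bonding needs a measure of its own: bond orders are Wiberg's, computed with GFN2-xTB. The two bonds at stake carry a C10-C3 bond order of 0.36 at the transition state and a C2-O9 bond order of 0.34. The allyl chain carries a C10-C7 bond order of 1.46 and a C7-C2 bond order of 1.47. The ring bonds on either side of C3 carry a C6-C3 bond order of 1.19 and a C3-C5 bond order of 1.24. Further out, the calculation yields a C5-C8 bond order of 1.55 and an O9-C6 bond order of 1.40.

Now the climb itself: the scale is gas-phase electronic energy, from the path's first minimum, except where stated.

Both geometries and energies are those of OrbMol v2, a neural network potential.

For this step the computation returns a barrier that comes to 36.0 kcal/mol. Where does the step finish? The computed figure is a reaction energy of 6.5 kcal/mol between the minima at either end. The path began from a single initial conformer. The potential mimics ωB97M-V with def2-TZVPD. To agree with DFT on like steps, the energy of the saddle point was lowered by three tenths of a kcal/mol.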